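A chlorine and a hydrogen on one end of the ketene, two methoxy groups on one end of the alkene and two hydrogens on the other end of that alkene: those are the groups I look at on the reacting atoms of `O=[C:5]=[CH:1]Cl.CO[C:8](OC)=[CH2:9]>>CO[C:8]1(OC)[C:5](=O)[C@H:1](Cl)[CH2:9]1`. The step drawn here, read from left to right, is a [2+2] cycloaddition of a ketene with an alkene to a cyclobutanone.

Take the ketene first, `O=[C:5]=[CH:1]Cl`. C5 is its middle carbon, with a double bond to oxygen on one side and a double bond to C1 on the other, and it carries no further group. C1 is the end carbon, and it bears the chlorine and one hydrogen. The alkene, `CO[C:8](OC)=[CH2:9]`, has two unlike ends. C8 carries both methoxy groups, each joined through its oxygen, and C9 is a methylene end with two hydrogens.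

Two new carbon-carbon bonds are needed, and the labels say which end meets which. C1-C9 forms, joining the chlorine-bearing carbon to the methylene end. C5-C8 forms, joining the middle carbon of the ketene to the carbon with the two methoxy groups. In the same step C1-C5 drops to a single bond, and C8-C9 drops to a single bond. The double bond from C5 to oxygen stays as drawn.

What is new in the product, `CO[C:8]1(OC)[C:5](=O)[C@H:1](Cl)[CH2:9]1`, is a ring of four carbons with a ketone in it. C5 is now the ketone carbon, set between C1 and C8. C1 now bears four different groups: chlorine, hydrogen, C5 and C9. C8 keeps its two methoxy groups, and C9 keeps its two hydrogens.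

Both barriers are electronic energies in the gas phase, counted from the separated molecules, on geometries from B3LYP-D3(BJ)/def2-SVP. The barrier of this step: 19.4 kcal/mol at B3LYP-D3(BJ)/def2-SVP; 25.4 kcal/mol at ωB97M-V/def2-TZVP; the move, +6.0 kcal/mol. Of its class 86 steps are computed alike: for them that move has a median of +5.5 kcal/mol, and eight of ten lie between +4.8 kcal/mol and +6.7 kcal/mol: this step lies inside that span. For a next step of this class computed alike: add the class's median to the barrier at B3LYP-D3(BJ)/def2-SVP and allow for 1.2 kcal/mol: so near the sum came to the barrier at ωB97M-V/def2-TZVP in eight of ten or more of these steps. For this step too the sum came within the allowance: 24.9 kcal/mol, 0.5 kcal/mol from its barrier at ωB97M-V/def2-TZVP.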